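Read as drawn, the reaction `C[C:8]1=[CH:9][CH2:4][CH:5]=[C:11](c2cc(F)cc(F)c2)[CH2:3]1>>C[c:8]1[cH:9][cH:4][cH:5][c:11](-c2cc(F)cc(F)c2)[cH:3]1.[H][H]` places a methyl group on C8 and, on C11, a phenyl group bearing two fluorine atoms, each meta to the bond that joins this phenyl group to C11. C8 and C11 are both bonded to C3, so the methylene carbon C3 has the methyl-bearing carbon on one side and the aryl-bearing carbon on the other. The second methylene carbon, C4, has C9 and C5 as its neighbours, and each of these two carries one hydrogen and no other group.

As drawn, from left to right, this step is a loss of dihydrogen from a cyclohexa-1,4-diene to an arene.

The reactant `C[C:8]1=[CH:9][CH2:4][CH:5]=[C:11](c2cc(F)cc(F)c2)[CH2:3]1` is a neutral molecule with a six-membered ring, which runs C8, C9, C4, C5, C11, C3 and back to C8. Its two drawn double bonds are C9-C8 and C11-C5. The methylene carbons C3 and C4 stand opposite each other in this ring, with two ring atoms between them along either route. Each of them holds two hydrogens, and one of each pair departs: H4 from C4 and H3 from C3. The remaining hydrogen on each of these carbons stays in place and is a ring hydrogen of the product `C[c:8]1[cH:9][cH:4][cH:5][c:11](-c2cc(F)cc(F)c2)[cH:3]1`, in which the methyl group and the fluorinated phenyl group stand meta to each other, on either side of C3. The second product is dihydrogen, `[H][H]`.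

One bond forms in this step, H4-H3, and two bonds break, H4-C4 and C3-H3. H4 and H3 start on two different carbons, so the new bond joins two hydrogens that share no common neighbour in the reactant. Around the ring, the drawn single bonds C4-C9, C4-C5, C8-C3 and C3-C11 each gain double-bond character. C9-C8 and C11-C5, drawn double in the reactant, are bonds of the arene ring in the product. The bond from C8 to the methyl group and the bond from C11 to the fluorinated phenyl group stand among none of the bonds that change.

At B3LYP-D3(BJ)/def2-SVP in the gas phase: electronic energies, counted from the minimum at the reactant end of the path; a bond's progress is the share made of its change in Wiberg bond order between the path's two ends. The barrier comes to 46.4 kcal/mol, the reaction energy to -1.4 kcal/mol. The saddle point has H4-H3 at 1.03 Å (bond order 0.43), H4-C4 at 1.51 Å (bond order 0.45) and C3-H3 at 1.50 Å (bond order 0.46). At the saddle point the three forming and breaking bonds have come 48% of their way on the mean; its class, 45 steps computed alike, has a median of 47%, with eight of ten from 46% to 48%: this step lies at the upper edge of that span, within a point of its end. Halved at the median of their reaction energies, -3.4 kcal/mol, these steps show a median of 46% at the saddle points of the more downhill half and of 48% in the other half: in this class the bonds have come less far at the saddle points of the more downhill steps; this step is of the less downhill half. Three classes, computed alike and ordered by their median reaction energies, each with that median and, behind it, the median of how far the bonds have come at its saddle points: a 1,3-dipolar cycloaddition of a diazo compound to an alkyne, 233 steps: -44.0 kcal/mol, 27%; a [2+2] cycloaddition of a ketene with an alkene to a cyclobutanone, 53 steps: -28.4 kcal/mol, 41%; this step's class, 45 steps: -3.4 kcal/mol, 47%. Eight of ten or more of the steps of this step's class keep within one point of its median; allow for as much on a next step of the class; less far the more downhill that next step is.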